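The forecaster saw the structures, the bonds that change, the level and the medium. Neither a barrier nor a length from the calculation was before it.

Drawn with labels on the reacting atoms, the step is `c1(-c2nc(c(n(c2)C)=O)N([C:5](=[O:6])[O:8][C:1](C)(C)[CH3:7])C[C@@H]2OCCC2)c[nH]c2c1cc(F)cn2>>c1(N([C:5](=[O:8])[OH:6])C[C@@H]2OCCC2)nc(-c2c[nH]c3ncc(F)cc32)cn(C)c1=O.C[C:1](=[CH2:7])C`. In kind, the step is a loss of isobutene from a tert-butyl carbamate.

In the reactant C5 carries O6 as the carbonyl oxygen and O8 as the oxygen bound to C1, the tert-butyl carbon. C7 is one of the methyl carbons on C1, and H7 is one of its hydrogens. O6-H7 forms, while O8-C1 and C7-H7 break.

What should set the height of the barrier? The forecaster reasoned that charged intermediates could find no stabilisation in the gas phase. It concluded that the elimination should stay intramolecular and have one strongly polarised cyclic transition state. The forecaster reasoned that the two methyl groups on C1 should stabilise the developing charge. It judged the ring on nitrogen to be electron-poor. It expected O6 to be a somewhat weaker base and the carbamate to be a better leaving group. It expected these two effects to roughly cancel.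

What should the transition state look like? The forecaster expected cleavage of O8-C1 to run well ahead of proton transfer. It pictured an ion-pair-like structure with tertiary carbocation character on C1 and anionic character on the carbamate group. The forecaster thought that H7 should be in flight between C7 and O6. It reasoned that the strongly basic developing carboxylate should pull H7 toward completing the transfer.

How large is the barrier?

Behind energies and structures stands a neural network potential, OrbMol v2. The potential approximates ωB97M-V in def2-TZVPD. A small network taught on related steps at the potential's target DFT level corrected the electronic energies.

Values are gas-phase electronic energy, counted from the starting minimum.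

This step has a barrier that comes to 41.8 kcal/mol, and the blind guess of 40.0 kcal/mol for the barrier turned out 1.8 kcal/mol too low. Beside it stands a reaction energy of 12.0 kcal/mol between the path's two minima, where the products stay together as one complex. The path began from a single starting conformer.

How far has each bond changed at the transition state? GFN2-xTB gave the bond orders, of Wiberg's kind. For the bonds that form and break, the saddle point has a bond order of 0.28 for O6-H7 in the transition state, a bond order of 0.20 for O8-C1 and a bond order of 0.54 for C7-H7. Around them stand a bond order of 1.35 for C5-O6, a bond order of 1.44 for C5-O8 and a bond order of 1.36 for C1-C7.

And the lengths? The computation shows C7-H7 measuring 1.09 Å at the path's start and C7-H7 at 1.25 Å at the saddle point.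

For the bond to C1, the optimised structures place O8-C1 at 1.47 Å at the reactant end of the path and O8-C1 at 2.19 Å at the transition state. The guess of 2.40 Å for O8-C1 turned out 0.21 Å too long.

On the side of O6, the structures give an O6-H7 separation of 0.98 Å at the path's end and O6-H7 at 1.40 Å in the transition state. The forecast of 1.30 Å for O6-H7 ended up 0.10 Å too short. Zero-point energy is not part of the electronic energies, while a hydrogen moves in this step.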